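A forecaster who sees only the structures has the drawing, the bonds that change, the level and the medium, and none of the numbers of the calculation. The reaction as drawn is `O=[N+]([O-])c1ccc([C:4]([S:5][CH2:2][CH:1]=[CH2:3])=[CH2:9])cc1>>O=[N+]([O-])c1ccc([C:4](=[S:5])[CH2:9][CH2:3][CH:1]=[CH2:2])cc1`. As drawn, from left to right, this step is a Claisen-type [3,3]-sigmatropic rearrangement of an allyl vinyl or allyl aryl ether, sulfide or amine.

The drawing can be read atom by atom. In the reactant, S5 links C4 to an allyl chain that runs through C2 and C1 to C3, and the double bond of that chain joins C1 and C3. C4 carries the terminal methylene carbon C9 through a double bond, and it also carries a benzene ring with a nitro group in the para position. The two ends of the array meet: C9-C3 forms and S5-C2 breaks. C4-S5 rises to a double bond and C9-C4 drops to a single bond. In the same step, C2-C1 rises to a double bond and C1-C3 drops to a single bond.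

The forecaster reasoned that partial positive character would develop at C4 and partial negative character on sulfur. It reasoned, mistakenly, that the ring with its nitro group could accept some of that charge through conjugation; in fact the ring sits on the middle carbon of the S5-C4-C9 unit, where it cannot take up sulfur's negative charge that way, and a nitro group does not relieve positive charge. On that premise, the forecaster expected such conjugation to lower the barrier somewhat relative to the unsubstituted parent. The forecaster pictured sulfur as large and polarizable with long bonds. Such an atom should give a looser and more dissociative array than oxygen. The breaking S5-C2 bond was thought to be stretched further in absolute terms than the forming C9-C3 bond. C9-C3 should have a length typical of pericyclic bond formation between doubly bonded carbons. S5-C2 should reflect both its long starting bond and the dissociative tendency. The forecaster judged the step roughly thermoneutral. Conjugation of the thioketone with the aryl ring should offset the loss of the vinyl sulfide. The forecaster concluded that the transition state would be central.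

The calculation now takes over. Throughout, energies are given in free energy (harmonic, 1 M) at ωB97M-V/def2-TZVP//B3LYP-D3(BJ)/def2-SVP in the gas phase and a barrier is counted from the reactant at its lowest located minimum, unless something else is named. The height of the barrier is the first question. Level after level on the same structures (the saddle point and the minima on both sides, from B3LYP-D3(BJ)/def2-SVP), the barrier in free energy (harmonic, 1 M) above the reactant at its lowest located minimum in the gas phase reads 18.8 kcal/mol at B3LYP-D3(BJ)/def2-SVP, 18.4 kcal/mol at B3LYP-D3(BJ)/6-31G(d), 18.9 kcal/mol at PBE0-D3(BJ)/def2-SVP, 24.0 kcal/mol at ωB97X-D/def2-SVP and 25.6 kcal/mol at ωB97M-V/def2-TZVP. The blind forecast of 26.0 kcal/mol for the barrier in free energy (harmonic, 1 M) above the reactant at its lowest located minimum at ωB97M-V/def2-TZVP//B3LYP-D3(BJ)/def2-SVP in the gas phase proved 0.4 kcal/mol too high, which counts as a hit.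

The medium enters next. The barrier, counted from the reactant at its lowest located minimum, moves by 0.5 kcal/mol on the way from the gas phase into a conductor-like polarizable continuum model of toluene, at B3LYP-D3(BJ)/def2-SVP, in electronic energy: the two values count as about the same. The barrier, counted from the reactant at its lowest located minimum, falls by 1.1 kcal/mol on the way from the gas phase into a conductor-like polarizable continuum model of acetonitrile, at B3LYP-D3(BJ)/def2-SVP, in electronic energy.

The route between the two ends comes after that. The path has a single stage. At its saddle point the reacting atoms form a ring of six atoms, and this ring is a chair: the six atoms lie roughly as in the chair form of cyclohexane.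

The new carbon-carbon bond is the first distance to look at. The product holds a C9-C3 distance of 1.55 Å at the product end of the path, and the saddle point holds a C9-C3 distance of 2.07 Å at the transition state. The forecast of 2.25 Å for C9-C3 proved 0.18 Å too long.

The bond to sulfur is the second. The reactant holds an S5-C2 distance of 1.85 Å at the reactant end of the path, and the optimised saddle point holds an S5-C2 distance of 2.26 Å at the transition state. The forecast of 2.48 Å for S5-C2 proved 0.22 Å too long.

Distances alone leave open how far each bond has come, and here by bond order is meant the Wiberg bond order in the IAO basis, by charge the IAO charge, at B3LYP-D3(BJ)/def2-SVP. The saddle point carries a bond order of 0.47 for C9-C3 at the transition state and a bond order of 0.52 for S5-C2. Among the shifting bonds of the ring the calculation has a bond order of 1.32 for C4-S5 and a bond order of 1.41 for C2-C1. Beside them stand a bond order of 1.41 for C9-C4 and a bond order of 1.43 for C1-C3.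

Measured against the two ends of the path, C9-C3 has covered 48% of the way to its product bond order. Likewise, S5-C2 has covered 46% of the way to its product bond order. On average the two forming and breaking bonds stand at 47% of their change in bond order, with a synchronicity of 0.98 at the transition state. The blind forecast that the transition state would be central holds: the transition state is central.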